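`C[B:2](C)[O:5][CH:7]=[CH2:3].Fc1ccc([CH:6]=[O:1])cc1`

The question is what putting a 4-fluorophenyl group or a 2-thienyl group on C6 does to the barrier of this boron transfer, and what at the transition state goes with that barrier.

Both reactions start from the same molecule, `C[B:2](C)[O:5][CH:7]=[CH2:3]`, and both make and break the same bonds. With the 4-fluorophenyl group the step is `C[B:2](C)[O:5][CH:7]=[CH2:3].Fc1ccc([CH:6]=[O:1])cc1>>C[B:2](C)[O:1][C@@H:6](c1ccc(F)cc1)[CH2:3][CH:7]=[O:5]`, and with the 2-thienyl group it is `C[B:2](C)[O:5][CH:7]=[CH2:3].c1csc([CH:6]=[O:1])c1>>C[B:2](C)[O:1][C@H:6](c1cccs1)[CH2:3][CH:7]=[O:5]`. In each, C3-C6 forms, B2-O1 forms and O5-B2 breaks. In the drawn structures, C3-C7 drops to a single bond, C7-O5 rises to a double bond and O1-C6 drops to a single bond. The reacting atoms form a ring of six atoms: O1, B2, O5, C7, C3 and C6.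

One group differs. It stands on C6, an atom of that ring which receives the new bond from C3 and carries O1. O1 is the neighbour of C6, B2 is the atom that O1 takes up, and O5 is the atom that B2 leaves.

Three questions are open. Does the barrier change with the group? Which of the bonds at the transition state differs between the members? And where does each step end?

For the energies, unless something else is named, an energy here is an electronic energy at ωB97M-V/def2-TZVP on geometries from B3LYP-D3(BJ)/def2-SVP in the gas phase and a barrier is counted from the separated molecules. On the barrier, the calculation finds that going from the 2-thienyl member to the 4-fluorophenyl member lowers the barrier in electronic energy above the separated molecules at ωB97M-V/def2-TZVP//B3LYP-D3(BJ)/def2-SVP in the gas phase by 1.2 kcal/mol, from 5.4 kcal/mol to 4.2 kcal/mol.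

Now the transition states, one bond at a time. The bond orders are of Wiberg's kind, in the IAO basis, at B3LYP-D3(BJ)/def2-SVP. The carbon that carries the group is the place to begin, at C3-C6. Across the ring, the two members are about the same in the C3-C6 distance, the B2-O1 distance, the O5-B2 distance and the share of its change in bond order that C3-C6 has made, all at the transition state.

How far has B2-O1 come, on the neighbour of C6? The share of its change in bond order that B2-O1 has made at the transition state of the 4-fluorophenyl member, 58%, is larger than that at the transition state of the 2-thienyl member, 46%. And how far has O5-B2 come? The share of its change in bond order that O5-B2 has made at the transition state of the 2-thienyl member, 26%, is smaller than that at the transition state of the 4-fluorophenyl member, 35%.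

Within one member, the two bonds at boron can be set side by side. At the transition state of the 4-fluorophenyl member, O5-B2 is less advanced than B2-O1, and B2-O1 at the transition state of the 4-fluorophenyl member, 1.55 Å, and O5-B2, 1.55 Å, are about the same. B2-O1 is further along than O5-B2 at the transition state of the 2-thienyl member, and B2-O1 at the transition state of the 2-thienyl member, 1.54 Å, and O5-B2, 1.55 Å, are about the same. For C3-C6 in the 2-thienyl member, at the transition state of the 2-thienyl member, B2-O1 and C3-C6 are about equally far along, and at the transition state of the 2-thienyl member, C3-C6 is further along than O5-B2.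

Where does the step end? The products are `C[B:2](C)[O:1][C@H:6]([CH2:3][CH:7]=[O:5])c1ccc(F)cc1` and `C[B:2](C)[O:1][C@@H:6]([CH2:3][CH:7]=[O:5])c1cccs1`, each with B2 bonded to O1 and a double bond between C7 and O5. In the calculation, the reaction energy in electronic energy between the separate, relaxed molecules of the two sides at ωB97M-V/def2-TZVP//B3LYP-D3(BJ)/def2-SVP in the gas phase for the 2-thienyl member, -22.9 kcal/mol, and that for the 4-fluorophenyl member, -23.7 kcal/mol, are about the same.

A second pair of barriers belongs here: the barrier in electronic energy above the separated molecules at B3LYP-D3(BJ)/def2-SVP in the gas phase for the 2-thienyl member, 0.1 kcal/mol, and that for the 4-fluorophenyl member, -0.9 kcal/mol, are about the same.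

Which share of bond change goes with the barrier in this pair?

In this pair the lower barrier in electronic energy above the separated molecules at ωB97M-V/def2-TZVP//B3LYP-D3(BJ)/def2-SVP in the gas phase goes with the larger share of its change in bond order that B2-O1 has made at the transition state.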